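`O=[C:4]=[C:5](F)F.Cl[C:1]#[CH:9]`

The one position that changes in this series is the group on C1 of the alkyne, and four groups are tried there: chloro, trifluoromethyl, tert-butyl and methoxy. I read the set as four alkynes meeting one and the same ketene, `O=C=C(F)F`. The alkynes are `C#CCl`, `C#CC(F)(F)F`, `C#CC(C)(C)C` and `C#COC`.

Drawn out for the chloro member, the reaction is `O=[C:4]=[C:5](F)F.Cl[C:1]#[CH:9]>>O=[C:4]1[C:5](F)(F)[CH:9]=[C:1]1Cl`. All four members are drawn the same way. Two bonds form, C5-C9 and C4-C1, and each joins the ketene to the alkyne. C5, the carbon with the two fluorines, bonds to C9, the alkyne carbon with the hydrogen. C4, the carbonyl carbon, bonds to C1, the alkyne carbon with the group that varies. C5-C4 drops to a single bond. C1-C9, drawn triple in the alkyne, is drawn double in the product. The product, `O=C1C(Cl)=CC1(F)F` for the chloro member, is a four-membered ring holding a ketone, a carbon-carbon double bond and a carbon with two fluorines.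

What differs sits directly on a reacting atom: the group hangs on C1, one of the two alkyne carbons that takes on a new bond. By the atom attached to C1, the members fall into two pairs. In the chloro and methoxy members, a chlorine or an oxygen sits on C1, and in the methoxy member that oxygen carries a methyl. In the trifluoromethyl and tert-butyl members, a carbon sits on C1, and that carbon carries three fluorines in one case and three methyls in the other.

Three questions are open. How high is the climb for each group? Does the pairing by attached atom show up in that climb? And which other quantity moves from member to member along with it?

The setting, unless another is named: electronic energy, ωB97M-V/def2-TZVP//B3LYP-D3(BJ)/def2-SVP, the gas phase, with a barrier measured from the separated molecules. Turning to the climb itself, in rising order of the barrier in electronic energy above the separated molecules at ωB97M-V/def2-TZVP//B3LYP-D3(BJ)/def2-SVP in the gas phase: the tert-butyl member, 6.1 kcal/mol, and the methoxy member, 6.8 kcal/mol, about the same; the chloro member, 12.6 kcal/mol, and the trifluoromethyl member, 13.0 kcal/mol, about the same. The series covers a range of 6.9 kcal/mol between the lowest and the highest value of the barrier in electronic energy above the separated molecules at ωB97M-V/def2-TZVP//B3LYP-D3(BJ)/def2-SVP in the gas phase in the series.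

Next, the transition state. By bond order is meant the Wiberg bond order in the IAO basis, by charge the IAO charge, at B3LYP-D3(BJ)/def2-SVP. The transition state is early in all four members. Which of the two new bonds has come further? In the chloro member, C5-C9 stands at 11% of its change in bond order at the transition state of the chloro member, and C4-C1 stands at 34% of its change in bond order. For the trifluoromethyl member, C5-C9 stands at 12% of its change in bond order at the transition state of the trifluoromethyl member, and C4-C1 stands at 33% of its change in bond order. With the tert-butyl group on C1, C5-C9 stands at 9% of its change in bond order at the transition state of the tert-butyl member, and C4-C1 stands at 34% of its change in bond order. With the methoxy group on C1, C5-C9 stands at 8% of its change in bond order at the transition state of the methoxy member, and C4-C1 stands at 32% of its change in bond order.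

And how long is the C5-C9 contact at that point? In rising order of the length of C5-C9 at the transition state: the methoxy member, 2.71 Å, and the tert-butyl member, 2.71 Å, about the same; the chloro member, 2.76 Å; the trifluoromethyl member, 2.83 Å.

Now the charges, one atom at a time, starting at C1, where the group sits. In rising order of the charge on C1 at the transition state: the trifluoromethyl member, -0.07 e, and the chloro member, -0.06 e, about the same; the tert-butyl member, 0.04 e; the methoxy member, 0.22 e. Does the charge on C1 go along with the barrier?

Among the four members, in every pair that differs in both, the lower barrier in electronic energy above the separated molecules at ωB97M-V/def2-TZVP//B3LYP-D3(BJ)/def2-SVP in the gas phase goes with the more positive charge on C1 at the transition state.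

The other alkyne carbon is C9, the one with the hydrogen. In rising order of the charge on C9 at the transition state: the methoxy member, -0.22 e; the chloro member, -0.15 e, and the tert-butyl member, -0.15 e, about the same; the trifluoromethyl member, -0.08 e. Does the charge on C9 go along with the barrier?

Among the four members, in every pair that differs in both, the lower barrier in electronic energy above the separated molecules at ωB97M-V/def2-TZVP//B3LYP-D3(BJ)/def2-SVP in the gas phase goes with the more negative charge on C9 at the transition state; in one further pair the barrier differs though that charge does not.

Now the reaction energies. In rising order of the reaction energy in electronic energy between the separate, relaxed molecules of the two sides at ωB97M-V/def2-TZVP//B3LYP-D3(BJ)/def2-SVP in the gas phase: the methoxy member, -84.4 kcal/mol; the chloro member, -77.8 kcal/mol; the tert-butyl member, -74.6 kcal/mol; the trifluoromethyl member, -73.3 kcal/mol. Does the reaction energy go along with the barrier here?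

Among the four members, in three of the four pairs that differ in both, the lower barrier in electronic energy above the separated molecules at ωB97M-V/def2-TZVP//B3LYP-D3(BJ)/def2-SVP in the gas phase goes with the lower reaction energy between the separate, relaxed molecules of the two sides, in the other one with the higher.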